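The groups at the reacting atoms can be read straight off the drawing of `C[N:5]1C(=O)NC[CH:6]=[CH:8]1>>C[N@@+:5]12C(=O)NC[C@@H:6]1[CH-:8]2`: N5 carries a methyl group and a carbonyl carbon, and C6 carries a ring methylene. A class here gathers steps in which the same bonds change; in this step a carbon-nitrogen bond forms and a carbon-carbon double bond becomes a single bond; its fellow members are steps that start from one molecule, from a public data set, recomputed here. The class takes in which changing bonds share an atom and leaves out all else in a structure; in size the members go up to 10 non-hydrogen atoms. The reactant is a cyclic urea, a six-membered ring made up of N5, the carbonyl carbon, a second nitrogen that bears a hydrogen, the methylene, C6 and C8. C6 and C8 are the two carbons of the ring's double bond, each with one hydrogen, and C8 is the one joined to N5. The new bond N5-C6 forms between that nitrogen and the alkene carbon that carries the methylene. C8-C6 drops to a single bond. N5-C8 is drawn single on both sides. New in the product is a ring of three atoms, N5, C6 and C8, fused along N5-C6 to a five-membered ring that holds the urea unit. N5 now bears a formal positive charge, and C8 bears a formal negative charge beside its one hydrogen. N5 and C6 are drawn as stereocentres. Gas phase, electronic energies, barriers from the minimum at the reactant end of the path; the geometries come from B3LYP-D3(BJ)/def2-SVP. Between M06-2X/def2-TZVP and ωB97M-V/def2-TZVP this step's barrier moves by -2.3 kcal/mol: from 90.7 kcal/mol to 88.4 kcal/mol. The 96 steps of its class computed alike show -1.2 kcal/mol in the median for that change, eight of ten between -2.0 kcal/mol and 0.0 kcal/mol: this step lies under the lower end of that span. Take the barrier at M06-2X/def2-TZVP of a next step computed alike and add the median of its class; the barrier at ωB97M-V/def2-TZVP should lie within 1.2 kcal/mol of that: in the class itself that held for eight of ten or more of the steps. Left as it stands, this step's 90.7 kcal/mol at M06-2X/def2-TZVP lies 2.3 kcal/mol from its barrier at ωB97M-V/def2-TZVP; once the median is added the distance is 1.1 kcal/mol (the sum: 89.5 kcal/mol): within the allowance; that allowance is the span's longer side from the median: a step can lie beyond the end nearer the median and within the allowance. This step is itself among the 96 steps counted.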